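Notes to self on the two ring closures of the fluorophenyl nitrile oxide with the fluoropropene. Start with what the two paths share. The starting structures are the same: `Fc1ccc([C:5]#[N+:8][O-:9])cc1`, with the chain C5, N8, O9 hanging off the fluorinated ring, and `C[C:6](F)=[CH2:3]`, where C6 carries both the methyl group and the fluorine and C3 is a plain methylene end. In both paths the two ends of the chain, C5 and O9, attach to the two alkene carbons, and the reacting atoms form a ring of five atoms at the transition state. In both, two bonds form, and the drawn triple bond C5-N8 drops to a double bond. The product in each case is a five-membered heterocycle with the fluorophenyl group still on C5.

The fork is only a matter of which alkene carbon goes to which end. On the substituted carbon at oxygen path, C5-C3 forms and O9-C6 forms, and C3-C6 drops to a single bond; the whole thing is `Fc1ccc([C:5]#[N+:8][O-:9])cc1.C[C:6](F)=[CH2:3]>>C[C@:6]1(F)[O:9][N:8]=[C:5](c2ccc(F)cc2)[CH2:3]1`, giving `C[C@@:6]1(F)[CH2:3][C:5](c2ccc(F)cc2)=[N:8][O:9]1`. There the carbon with methyl and fluorine ends up next to the ring oxygen. On the substituted carbon at carbon path, C5-C6 forms and O9-C3 forms, and C6-C3 drops to a single bond; the product is `C[C@@:6]1(F)[CH2:3][O:9][N:8]=[C:5]1c1ccc(F)cc1`, with the methylene group next to oxygen and the substituted carbon next to C5.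

Questions to keep open while going through: How far have the new bonds come at each saddle point? How evenly do the bond changes proceed? How high is each barrier from the common zero, and how do the product sides compare?

A definition before anything about bond progress: by bond order is meant the Wiberg bond order in the IAO basis, at B3LYP-D3(BJ)/def2-SVP.

Substituted carbon at oxygen path, one new bond at a time: C5-C3 stands at 29% of its change in bond order at the transition state of the substituted carbon at oxygen path. For the other new bond, O9-C6 stands at 18% of its change in bond order. The evenness measure for this saddle point comes out as a synchronicity of 0.77 at the transition state of the substituted carbon at oxygen path.

Now the substituted carbon at carbon path, same two checks. For the new bond at C5, C5-C6 stands at 32% of its change in bond order at the transition state of the substituted carbon at carbon path. For the other new bond, O9-C3 stands at 28% of its change in bond order. As for where the saddle points lie along the way, the transition state is early in both paths.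

Energies next, and the convention needs stating once: energies are given in electronic energy at ωB97M-V/def2-TZVP//B3LYP-D3(BJ)/def2-SVP in the gas phase, unless something else is named, and a barrier is counted from the separated molecules.

How high is each barrier? In the calculation, from the substituted carbon at oxygen path to the substituted carbon at carbon path the barrier in electronic energy above the separated molecules at ωB97M-V/def2-TZVP//B3LYP-D3(BJ)/def2-SVP in the gas phase goes up by 4.1 kcal/mol, from 14.7 kcal/mol to 18.8 kcal/mol. The verdict on the fork: the substituted carbon at oxygen path is favoured over the substituted carbon at carbon path, of the paths computed.

What sets the two transition states apart? One question at a time. On overall bond formation, the mean share of their change in bond order that the two forming bonds have made at the transition state of the substituted carbon at carbon path, 30%, is larger than that at the transition state of the substituted carbon at oxygen path, 24%. On evenness of the bond changes, the synchronicity at the transition state of the substituted carbon at oxygen path, 0.77, is smaller than that at the transition state of the substituted carbon at carbon path, 0.93.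

What about the product sides? Here the reaction energy in electronic energy between the separate, relaxed molecules of the two sides at ωB97M-V/def2-TZVP//B3LYP-D3(BJ)/def2-SVP in the gas phase on the substituted carbon at carbon path, -46.3 kcal/mol, is higher than that on the substituted carbon at oxygen path, -58.1 kcal/mol.

Last check, for my own later reference, is the pair of barriers at the level of the geometries themselves: the barrier in electronic energy above the separated molecules at B3LYP-D3(BJ)/def2-SVP in the gas phase on the substituted carbon at oxygen path, 9.8 kcal/mol, is lower than that on the substituted carbon at carbon path, 13.5 kcal/mol.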